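Look at what is drawn in `CC[S@:6](=O)C(OC)OC.C[C:9](=[O:5])[O:8][OH:4]>>CC[S@:6](=O)(C(OC)OC)=[O:4].C[C:9]([OH:5])=[O:8]`. S6 carries an ethyl group, one oxygen and a carbon with two methoxy groups on it. In the other reactant, `C[C:9](=[O:5])[O:8][OH:4]`, O4 carries H4 and is bonded to O8, and O8 is bonded to C9, which also bears O5 and a methyl group. As drawn, from left to right, this step is an oxidation of a sulfoxide to a sulfone by a peracid. S6-O4 forms, H4-O5 forms, and O4-H4 and O4-O8 break. C9-O5 drops to a single bond, and O8-C9 rises to a double bond.

That much the drawing gives. What has to be known next? How high is the saddle point between these two ends? Is there one number for that height, or does the answer hang on what is being counted? A number means nothing until its terms are fixed. Unless something else is named, an energy here is an electronic energy at ωB97M-V/def2-TZVP on geometries from B3LYP-D3(BJ)/def2-SVP in the gas phase, and a barrier is counted from the separated molecules. On those terms the saddle point carries an 18.7 kcal/mol barrier in electronic energy above the separated molecules at ωB97M-V/def2-TZVP//B3LYP-D3(BJ)/def2-SVP in the gas phase.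

But that is a bare electronic energy, so what do the other kinds of energy say? Zero-point energy is the vibrational energy that a molecule retains even in its lowest vibrational state. With that term included, the saddle point shows an 18.7 kcal/mol barrier in electronic energy with zero-point energy above the separated molecules at ωB97M-V/def2-TZVP//B3LYP-D3(BJ)/def2-SVP in the gas phase. What of enthalpy? The calculation places the step at an 18.9 kcal/mol barrier in enthalpy above the separated molecules at ωB97M-V/def2-TZVP//B3LYP-D3(BJ)/def2-SVP in the gas phase. And free energy? Here the saddle point stands at a 29.6 kcal/mol barrier in free energy (harmonic, 1 atm) above the separated molecules at ωB97M-V/def2-TZVP//B3LYP-D3(BJ)/def2-SVP in the gas phase. Does the treatment of the low modes matter? Their treatment after Grimme gives a 31.3 kcal/mol barrier in free energy (low modes after Grimme, 1 atm) above the separated molecules at ωB97M-V/def2-TZVP//B3LYP-D3(BJ)/def2-SVP in the gas phase. And the standard state? The other choice brings a 27.7 kcal/mol barrier in free energy (harmonic, 1 M) above the separated molecules at ωB97M-V/def2-TZVP//B3LYP-D3(BJ)/def2-SVP in the gas phase and a 29.4 kcal/mol barrier in free energy (low modes after Grimme, 1 M) above the separated molecules at ωB97M-V/def2-TZVP//B3LYP-D3(BJ)/def2-SVP in the gas phase. Going from electronic energy to free energy (low modes after Grimme, 1 M) at B3LYP-D3(BJ)/def2-SVP in the gas phase raises the barrier, counted from the separated molecules, by 10.7 kcal/mol.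

One question remains about the electronic energy itself: what do other methods say on the very same geometries? The barrier in electronic energy above the separated molecules in the gas phase, always with the saddle point and the minima on both sides as optimised at B3LYP-D3(BJ)/def2-SVP, comes to 4.0 kcal/mol at B3LYP-D3(BJ)/def2-SVP, 6.7 kcal/mol at B3LYP-D3(BJ)/def2-TZVP, 19.3 kcal/mol at M06-2X/6-311+G(d,p), 21.3 kcal/mol at M06-2X/def2-TZVP and 18.7 kcal/mol at ωB97M-V/def2-TZVP. How far does each stand from the method that produced the geometries? Set against B3LYP-D3(BJ)/def2-SVP, B3LYP-D3(BJ)/def2-TZVP//B3LYP-D3(BJ)/def2-SVP raises the barrier, counted from the separated molecules, by 2.7 kcal/mol, both in electronic energy in the gas phase. Likewise, set against B3LYP-D3(BJ)/def2-SVP, M06-2X/6-311+G(d,p)//B3LYP-D3(BJ)/def2-SVP raises the barrier, counted from the separated molecules, by 15.3 kcal/mol, both in electronic energy in the gas phase. And set against B3LYP-D3(BJ)/def2-SVP, M06-2X/def2-TZVP//B3LYP-D3(BJ)/def2-SVP raises the barrier, counted from the separated molecules, by 17.3 kcal/mol, both in electronic energy in the gas phase.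

Where does the step lead? The path has a reaction energy in electronic energy between the minima at the two ends of the path at B3LYP-D3(BJ)/def2-SVP in the gas phase that comes to -64.8 kcal/mol. It also shows a reaction energy in electronic energy between the minima at the two ends of the path at ωB97M-V/def2-TZVP//B3LYP-D3(BJ)/def2-SVP in the gas phase that comes to -78.3 kcal/mol.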